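Let us begin with what the board shows us: `CC(C)/[CH:7]=[S+:9]/[O-:2].Fc1ccccc1[CH:6]=[CH2:8]>>CC(C)[C@@H:7]1[S:9][O:2][CH2:8][C@@H:6]1c1ccccc1F`. On the left, C7 carries an isopropyl group and one hydrogen, and a double bond ties it to S9, which holds a formal plus charge and carries O2 with a formal minus charge. On the right, C6 carries the ortho-fluorophenyl ring and C8 is a plain methylene end. As drawn, from left to right, this step is a 1,3-dipolar cycloaddition of a sulfine (a thiocarbonyl oxide) to an alkene. Two bonds form, C7-C6 and O2-C8, and we see a five-membered ring close through C7, S9, O2, C8 and C6. C7-S9 drops to a single bond, and C6-C8 drops to a single bond. The transition state we are looking at is endo, and its reacting atoms form a ring of five.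

From the structures one would expect the carbon-sulfur pi bond to be weak and easily sacrificed. The forecaster assumed that a sulfine would be a moderately reactive dipole. The forecaster reasoned that trading two pi bonds for a new carbon-carbon and a new carbon-oxygen sigma bond should bring a gain. It thought that the weak sulfur-oxygen single bond left in the ring would offset some of that gain. It reasoned that the lost styrene conjugation would offset some as well. The forecaster concluded that the barrier from the separated molecules should answer to that reactivity, and that the reaction should run downhill.

So how high is the climb? Before any number goes on the board, the level is ωB97M-V/def2-TZVP//B3LYP-D3(BJ)/def2-SVP in the gas phase and the energies are given in electronic energy, unless something else is named; a barrier is counted from the separated molecules. The calculation gives a 16.1 kcal/mol barrier in electronic energy above the separated molecules at ωB97M-V/def2-TZVP//B3LYP-D3(BJ)/def2-SVP in the gas phase. The blind forecast of 16.0 kcal/mol for the barrier in electronic energy above the separated molecules at ωB97M-V/def2-TZVP//B3LYP-D3(BJ)/def2-SVP in the gas phase was 0.1 kcal/mol too low, which counts as a hit.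

Now we hold the saddle point still and let the method change. Keeping the structures of the saddle point and of the minima on both sides as B3LYP-D3(BJ)/def2-SVP gave them, the barrier in electronic energy above the separated molecules in the gas phase is 4.2 kcal/mol at B3LYP-D3(BJ)/def2-SVP, 18.2 kcal/mol at B3LYP/6-31G(d), 14.1 kcal/mol at B3LYP-D3(BJ)/def2-TZVP, 12.4 kcal/mol at ωB97X-D/6-311+G(d,p) and 16.1 kcal/mol at ωB97M-V/def2-TZVP. We can read each of these against the level that supplied the structures. Going from B3LYP-D3(BJ)/def2-SVP to B3LYP/6-31G(d)//B3LYP-D3(BJ)/def2-SVP, in electronic energy in the gas phase, raises the barrier, counted from the separated molecules, by 14.0 kcal/mol. On the next line of the board, going from B3LYP-D3(BJ)/def2-SVP to B3LYP-D3(BJ)/def2-TZVP//B3LYP-D3(BJ)/def2-SVP, in electronic energy in the gas phase, raises the barrier, counted from the separated molecules, by 9.9 kcal/mol. For the third comparison, going from B3LYP-D3(BJ)/def2-SVP to ωB97X-D/6-311+G(d,p)//B3LYP-D3(BJ)/def2-SVP, in electronic energy in the gas phase, raises the barrier, counted from the separated molecules, by 8.2 kcal/mol.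

That leaves the place where the step leads. The path ends at a reaction energy of -23.6 kcal/mol in electronic energy between the minima at the two ends of the path at ωB97M-V/def2-TZVP//B3LYP-D3(BJ)/def2-SVP in the gas phase. The board also gets a reaction energy of -29.8 kcal/mol in electronic energy between the minima at the two ends of the path at B3LYP-D3(BJ)/def2-SVP in the gas phase. Next comes a reaction energy of -34.6 kcal/mol in electronic energy between the separate, relaxed molecules of the two sides at ωB97M-V/def2-TZVP//B3LYP-D3(BJ)/def2-SVP in the gas phase. The blind forecast of -30.0 kcal/mol for the reaction energy in electronic energy between the separate, relaxed molecules of the two sides at ωB97M-V/def2-TZVP//B3LYP-D3(BJ)/def2-SVP in the gas phase was 4.6 kcal/mol too high.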